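`C/[CH:1]=[N+:5](/C)[O-:2].C1[CH:9]=[CH:6]1>>C[C@@H:1]1[N:5](C)[O:2][C@H:6]2C[C@@H:9]12`

`C/[N+:5]([O-:2])=[CH:1]/c1ccc(Cl)cc1.C1[CH:9]=[CH:6]1>>C[N:5]1[O:2][C@H:6]2C[C@H:9]2[C@@H:1]1c1ccc(Cl)cc1`

As drawn, from left to right, either reaction is a 1,3-dipolar cycloaddition of a nitrone to an alkene.

One group separates the two drawings: the substituent on C1 of the nitrone. The methyl member carries a methyl group there, and the 4-chlorophenyl member carries a benzene ring with a chlorine on the ring carbon opposite the point of attachment. This group sits directly on a reacting atom. The rest of the nitrone is the same in both members: C1 is double-bonded to N5, N5 carries a positive charge and a methyl group, and O2, bonded to N5, carries the negative charge. The partner in both members is cyclopropene, a three-membered ring in which C9 and C6 are joined by a double bond and are both bonded to one methylene group. Two bonds form in each reaction: C1-C9 and O2-C6. C1-N5 drops to a single bond, C9-C6 drops to a single bond, and no bond breaks. Each product is bicyclic: a five-membered ring of C1, N5, O2, C6 and C9 shares the C9-C6 edge with the three-membered ring. N5 ends up neutral, and C1 keeps its group.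

No lower barrier is named where the two lie within 1.0 kcal/mol; the energies at both levels rest on the geometries optimised at B3LYP-D3(BJ)/def2-SVP; either member's barrier starts from the separated molecules; every barrier below is an electronic energy in the gas phase.

At B3LYP/def2-SVP, the methyl member has a barrier of 11.3 kcal/mol and the 4-chlorophenyl member one of 13.6 kcal/mol; the gap is 2.3 kcal/mol, and the lower barrier is the methyl member's.

At B3LYP-D3(BJ)/def2-SVP the calculation gives 4.3 kcal/mol for the methyl member and 5.3 kcal/mol for the 4-chlorophenyl member; the gap, 1.0 kcal/mol, is too close to call.

The barriers move by -7.0 kcal/mol for the methyl member and by -8.3 kcal/mol for the 4-chlorophenyl member between B3LYP/def2-SVP and B3LYP-D3(BJ)/def2-SVP; with its sign, as the 4-chlorophenyl member's barrier less the methyl member's, the gap reads +2.3 kcal/mol and then +1.0 kcal/mol: a move of 1.3 kcal/mol.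

With 161 pairs of 208 reactions of this class counted, a single barrier moves by a median of 8.5 kcal/mol, the gap of a pair by a median of 0.6 kcal/mol, signs left aside; eight of ten gaps keep within 1.1 kcal/mol; among the 95 pairs with a called gap at B3LYP/def2-SVP the order is the same at B3LYP-D3(BJ)/def2-SVP for 84, the other way round for none and too close to call for 11; this pair is among those counted.

For a further pair of this class, carry the gap over from B3LYP/def2-SVP to B3LYP-D3(BJ)/def2-SVP unchanged and allow 1.1 kcal/mol, which covers eight cases of ten; a barrier by itself moves by 8.5 kcal/mol in the median, at least twice as far as a gap (0.6 kcal/mol); none of these numbers says how accurate either level is.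

This pair's gap moves by 1.3 kcal/mol, beyond the 1.1 kcal/mol that eight of ten keep; the pair's order, called at B3LYP/def2-SVP, comes too close to call at B3LYP-D3(BJ)/def2-SVP.

How often such an estimate holds was counted on some computed cases of the class; for further cases it may hold less often.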